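Let us start with what sits on or next to the reacting atoms in `COc1ccc([C:3]#[N+:1][CH2-:2])cc1.CO[CH:7]=[CH2:5]>>COc1ccc([C:3]2=[N:1][CH2:2][CH2:5][C@@H:7]2OC)cc1`. What does C3 carry? It carries an aryl ring with a methoxy group in the para position, and on its other side it is triple-bonded to N1. N1 bears a formal plus charge, and its neighbour C2 is a methylene end with a formal minus charge. So the left-hand molecule, `[CH2-:2][N+:1]#[C:3]c1ccc(OC)cc1`, holds both formal charges inside the three atoms C3, N1 and C2.

Now turn to the other molecule, `[CH2:5]=[CH:7]OC`. Its double bond joins C7 and C5. C7 bears a methoxy group, attached through oxygen, and one hydrogen, while C5 is a terminal methylene.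

Where can the new bonds go? The chain of three atoms ends in C3 and C2, and the double bond ends in C7 and C5. Pair them as C3 with C7 and C2 with C5, and you arrive at the drawn product, `COc1ccc([C:3]2=[N:1][CH2:2][CH2:5][C@@H:7]2OC)cc1`. Now walk around its ring: C3, N1, C2, C5, C7, and back to C3. How many atoms is that? Five, and nitrogen is the only atom in the ring that is not carbon.

What has happened to the bonds as drawn? C3-C7 forms and C2-C5 forms, both in the same step, and C7-C5 drops to a single bond. The carbon-nitrogen triple bond appears as a double bond in the ring, and the formal charges on N1 and C2 are gone. C3 keeps its aryl ring and C7 keeps its methoxy group, so these two groups now stand on neighbouring ring atoms. C7 is a stereocentre, drawn with one configuration, and C2 and C5 are the two ring methylene groups.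

What is left to ask? How high does the saddle point of this step stand?

Each number in a solvent rests on single points at the gas-phase geometries, in electronic energy at B3LYP-D3(BJ)/def2-SVP, and is set against the gas phase; the barrier is counted from the complex of the two partners; up to 0.5 kcal/mol counts as about the same.

For this step the calculation gives a barrier of 11.5 kcal/mol in the gas phase.

The conductor-like model raises the barrier by 0.8 kcal/mol in acetonitrile and raises it by 0.4 kcal/mol in toluene: the second counts as about the same as in the gas phase.

SMD raises the barrier by 0.7 kcal/mol in acetonitrile and raises it by 0.2 kcal/mol in toluene: the second counts as about the same as in the gas phase.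

The conductor-like model and SMD lie within 0.5 kcal/mol of each other in the barrier, for each solvent.

The charges are IAO charges.

As drawn, C3 is the carbon bearing the aryl ring, N1 the nitrogen, C2 the methylene end beside it, C7 the alkene carbon bearing the methoxy group and C5 the terminal alkene carbon; C3-C7 and C2-C5 form, and C7-C5 drops to a single bond.

The labelled atoms bear about as much charge, whatever its sign, at the transition state as at the reactant end of the path.

Take 100 steps computed alike whose labelled atoms bear about as much charge, signs aside, at the transition state: acetonitrile in the conductor-like model lowers the barrier in 51 of them, leaves it about the same in 33 and raises it in 16; this step is among the 16 with the higher barrier; in SMD acetonitrile raises this step's barrier.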